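`C/[N+:2]([CH2-:6])=[CH:4]/C#N.FC(F)(F)[CH:7]=[CH2:1]>>C[N:2]1[CH2:6][C@@H:7](C(F)(F)F)[CH2:1][C@H:4]1C#N`

`C/[N+:2]([CH2-:6])=[CH:4]/C#N.C[CH:7]=[CH2:1]>>C[N:2]1[CH2:6][C@H:7](C)[CH2:1][C@@H:4]1C#N`

One class holds both reactions shown: taken from left to right as drawn, either one is a 1,3-dipolar cycloaddition of an azomethine ylide to an alkene.

The one change between the two structures is the group on C7: the trifluoromethyl member has a trifluoromethyl group there, the methyl member a methyl group. On the left-hand side of each reaction stand two molecules. One is the azomethine ylide, the same in both: a positively charged nitrogen, N2, carries a methyl group, is joined to the methylene end C6, which bears the negative formal charge, and is double-bonded to C4, which bears the cyano group. The other is an alkene with its double bond between C1 and C7. On the right-hand side stands one molecule, with a five-membered ring of N2, C6, C7, C1 and C4. Two bonds are new there: C4-C1 and C6-C7 form. C1-C7 drops to a single bond, the carbon-nitrogen double bond at C4 is a single bond in the ring, and the formal charges are gone. The varied group sits directly on C7, an atom whose bonds change: on the left-hand side at the alkene carbon double-bonded to C1, on the right-hand side at the ring carbon between C6 and C1.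

The same structures, those optimised at B3LYP-D3(BJ)/def2-SVP, are used at both levels; lower means further towards the negative; at 1.0 kcal/mol or less apart, two reaction energies are too close to call; both reaction energies are defined alike: the difference between the separate, relaxed molecules of the two sides, with the left-hand side subtracted; what is compared throughout is the electronic reaction energy in the gas phase.

At B3LYP-D3(BJ)/def2-SVP, -59.8 kcal/mol is computed as the reaction energy of the trifluoromethyl member, -56.5 kcal/mol as that of the methyl member; the difference comes to 3.3 kcal/mol, and the lower value belongs to the trifluoromethyl member.

The trifluoromethyl member has a reaction energy of -66.0 kcal/mol at ωB97M-V/def2-TZVP, the methyl member one of -63.2 kcal/mol, so that the trifluoromethyl member lies 2.8 kcal/mol lower.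

The difference, the methyl member's reaction energy less the trifluoromethyl member's, is itself a reaction energy: that of a formal exchange, the methyl member's reaction run forwards and the trifluoromethyl member's run backwards.

Between B3LYP-D3(BJ)/def2-SVP and ωB97M-V/def2-TZVP the shifts in reaction energy are -6.2 kcal/mol for the trifluoromethyl member, -6.7 kcal/mol for the methyl member: the difference goes from +3.3 kcal/mol to +2.8 kcal/mol, a change of 0.5 kcal/mol.

For 381 pairs from 354 reactions of the class, this change of level shifts a reaction energy by 6.8 kcal/mol and the difference within a pair by 0.6 kcal/mol, median sizes; in eight pairs out of ten the difference changes by at most 1.3 kcal/mol; a lower member can be named at B3LYP-D3(BJ)/def2-SVP in 298 pairs: at ωB97M-V/def2-TZVP the same member is lower in 265, the other in 1, and the call is too close in 32; that count includes this pair.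

If the pair is a new one of this class, carry the difference at B3LYP-D3(BJ)/def2-SVP over unchanged; eight times out of ten the difference at ωB97M-V/def2-TZVP lies within 1.3 kcal/mol of that; the ranking is kept in 265 of 298 ranked pairs; one reaction energy alone shifts by 6.8 kcal/mol in the median, at least double the 0.6 kcal/mol of a difference; the accuracy of either level is not what these counts test.

This pair: a change of 0.5 kcal/mol in the difference, within the 1.3 kcal/mol that covers eight pairs in ten; the trifluoromethyl member stays the lower member, at B3LYP-D3(BJ)/def2-SVP and at ωB97M-V/def2-TZVP.

How often such an estimate holds was counted on some computed cases of the class; for further cases it may hold less often.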